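The forecaster thought at once of an electrocyclic ring opening, with the four-membered lactam `O=[C:8]1[CH:3]=[CH:2][NH:4]1` as the nitrogen counterpart of a carbocyclic ring that opens to a vinylketene. What the drawn structures show is plain enough. The ring holds four atoms: C8, which carries the exocyclic oxygen, C3, C2 and N4, which carries a hydrogen. In the open chain `[H]/[N:4]=[CH:2]\[CH:3]=[C:8]=O` the link between nitrogen and the carbonyl carbon is gone, the nitrogen is doubly bonded to C2, C2-C3 has dropped to a single bond, and C8 has become the central carbon of a ketene. N4-C8 breaks, and it is the only bond whose connectivity changes.

For the height of the barrier, the forecaster reasoned from the carbocyclic analogue and the barrier it would expect there. It reasoned that the lone pair on nitrogen could assist the developing pi system, so that the barrier should come out somewhat below that reference. The forecaster argued that the delocalisation of the lone pair toward the carbonyl group would be lost during the stretch, and that this should make the opening part of the motion costly. It expected the emerging conjugation of the imine with the ketene to compensate for that cost.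

For the geometry, the forecaster assumed that the breaking bond would be stretched clearly beyond an ordinary single bond at the saddle point, as it thought usual for pericyclic openings of small rings. The forecaster judged the step to be close to thermoneutral, and it pictured a cyclic, delocalised arrangement of the reacting atoms. From these two points it inferred that the saddle point should lie about midway between the ring and the open chain.

Turning to the calculation, the geometry comes before the energy. The reacting atoms form a ring of four atoms at the saddle point, and the path runs in one stage. The optimised ring has an N4-C8 distance of 1.48 Å at the reactant end of the path, and the saddle point shows an N4-C8 distance of 2.11 Å at the transition state. On this distance, the forecast of 2.02 Å for N4-C8 is 0.09 Å shorter than the calculated value and counts as a hit.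

The energy is the next question, and a convention is needed for it: unless something else is named, an energy here is an electronic energy at ωB97M-V/def2-TZVP on geometries from B3LYP-D3(BJ)/def2-SVP in the gas phase, and a barrier is counted from the minimum at the reactant end of the path. The opening of the ring then carries a barrier in electronic energy above the minimum at the reactant end of the path at ωB97M-V/def2-TZVP//B3LYP-D3(BJ)/def2-SVP in the gas phase that comes to 27.2 kcal/mol. The blind forecast of 28.0 kcal/mol for the barrier in electronic energy above the minimum at the reactant end of the path at ωB97M-V/def2-TZVP//B3LYP-D3(BJ)/def2-SVP in the gas phase lies 0.8 kcal/mol over the calculated value and counts as a hit.

There remains the electronic structure at the saddle point. A word on the analysis comes with it: the bond orders are of Wiberg's kind, in the IAO basis and the charges are IAO charges, at B3LYP-D3(BJ)/def2-SVP. The analysis at the saddle point finds N4-C8 with a bond order of 0.41 at the transition state, and N4-C8 stands at 60% of its change in bond order. The three other ring bonds appear as C8-C3 with a bond order of 1.30, C2-C3 with a bond order of 1.41 and N4-C2 with a bond order of 1.41. As to the position of the saddle point, the blind forecast that the transition state would be central holds: this is a central transition state.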